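`[CH2:2](CC1CCCC1)[C:3](=[O:4])[NH:1][c:5]1c(c2ncccn2[n:6]1)-c1ccc(cc1)F`

The bond that moves is C3-N1, the link between the carbonyl carbon and the amide nitrogen. Here is the molecule: `[CH2:2](CC1CCCC1)[C:3](=[O:4])[NH:1][c:5]1c(c2ncccn2[n:6]1)-c1ccc(cc1)F`

What happens here is a rotation around the carbon-nitrogen bond in an N-aryl amide. On one side, C3 carries the oxygen O4 and a chain that starts at C2 and ends in a cyclopentyl ring. On the other, N1 carries H1 and C5, a carbon of the five-membered ring in the fused ring system, sitting beside the ring nitrogen N6 and next to the carbon that bears the fluorophenyl group. C5 and H1 trade places: C5 is on the side of O4 at the start, H1 at the end. The source of energies and structures is OrbMol v2 (a neural network potential).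

The forecaster took the start for the usual amide arrangement, with C5 on the oxygen side, and the end for the less favourable form. Turning about C3-N1 breaks the donation of the N1 lone pair into the carbonyl, so the forecaster began from the barrier of a secondary amide. The electron-poor fused pyrazole and pyrimidine rings compete for that lone pair, which weakened the amide resonance and pulled the estimate down to the level of an anilide. The fluorophenyl group beside C5 seemed to force some twisting that cost the start a little conjugation, again favouring a lower barrier. Against that, the forecaster allowed for a weak contact of H1 with N6 or the aryl ring, lost on rotation. The chain on the carbonyl side counted for little beyond ordinary bulk, its first carbon C2 being a plain methylene. At the transition state the forecaster pictured N1 pyramidalising and C3-N1 losing its double-bond character, and committed to a figure for the barrier and another for that bond.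

Now the numbers. Numbers mean gas-phase electronic energy, counted from the first minimum. The computation shows a climb of 12.4 kcal/mol to the saddle point. The path started from one starting conformer. For the barrier the forecast came to 15.0 kcal/mol, 2.6 kcal/mol too high. The end lies at -0.1 kcal/mol against the start, which counts as level. The potential imitates ωB97M-V with def2-TZVPD.

Next, the geometry, starting with the bond that carries the motion. C3-N1 runs from 1.38 Å at the start to 1.46 Å in the transition state and to 1.39 Å at the end. The forecast of 1.44 Å for the axis at the transition state proved 0.02 Å too short. C3-O4 moves from 1.21 Å through 1.20 Å at the saddle to 1.21 Å, and C3-C2 runs from 1.51 Å through 1.50 Å at the transition state to 1.51 Å.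

Then I follow the torsions through the turn. The torsion O4-C3-N1-H1 reads 77° at the saddle, against about -160° at the start and about 5° at the end. At the saddle point the torsion angle O4-C3-N1-C5 comes to -54°; it is about -10° at the start and about -170° at the end. At the transition state both groups on N1 lean toward O4, one on each face of the carbonyl plane. The sum of the three bond angles at N1 is 354° at the start, about 340° at the saddle and 360° at the end. The departure from flat about N1-C5 is about 55° at the start, about 35° in the transition structure and about 20° at the end.

The motion reaches past C3-N1: C3-C2 turns as well on the way, and the group joined through N1-C5 turns as well. Just one of the two ways over the top was computed.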